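`N#CC[C:6](CC#N)=[O+:3][O-:9].C[NH:2]C`

The bonds to be made are C6-N2 and O9-H2, and the bond to be broken is N2-H2, all in this reaction: `N#CC[C:6](CC#N)=[O+:3][O-:9].C[NH:2]C>>C[N:2](C)[C:6](CC#N)(CC#N)[O:3][OH:9]`. The step drawn here, read from left to right, is an addition of an N-H bond across a carbonyl oxide.

The left side holds two molecules. One of them, `N#CC[C:6](CC#N)=[O+:3][O-:9]`, is the carbonyl oxide, a three-atom unit of C6, O3 and O9, drawn with a double bond from C6 to O3, a formal plus charge on O3 and a formal minus charge on O9. Its carbon end, C6, carries two cyanomethyl groups, so the two substituents at the reacting carbon are identical. The other molecule, `C[NH:2]C`, is dimethylamine, a secondary amine whose nitrogen N2 bears two methyl groups and the hydrogen H2. The right side holds one molecule, `CN(C)C(CC#N)(CC#N)OO`, with no formal charges drawn on it.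

Two bonds form and one breaks. C6-N2 is a new bond, joining the amine nitrogen to the carbon of the carbonyl oxide. O9-H2 is the other new bond, and it makes the end of the oxygen pair a hydroperoxide. N2-H2 is lost, which leaves N2 as a tertiary amine nitrogen. C6-O3 drops to a single bond. In the product, N2 and O3 are both attached to C6.

Geometries, harmonic frequencies and energies are all computed at B3LYP-D3(BJ)/def2-SVP in the gas phase; for both reaction energies the reactant side's energy is taken off the product side's: a difference between the separate, relaxed molecules of the two sides; the class is one in which two molecules become one; free energies are for ideal gases at 298.15 K, each species at 1 atm; the entropy term of a correction is minus that temperature times the change of entropy, so a loss of entropy gives it a plus sign. This step has an electronic reaction energy of -50.2 kcal/mol; in free energy it stands at -34.2 kcal/mol: a correction of +16.0 kcal/mol. +13.3 kcal/mol is the entropy term by itself: two freely moving molecules have become one, which trades translation and rotation for vibration; the remaining +2.7 kcal/mol of the correction comes from zero-point energy and thermal enthalpy. For the 30,148 computed steps of whatever class in which two molecules become one, the largest with 28 non-hydrogen atoms, the correction has a median of +18.1 kcal/mol, and four in five lie between +16.0 kcal/mol and +19.8 kcal/mol; a step of an unknown class can go by the rule by the count of molecules: add 18.1 kcal/mol to its electronic reaction energy, with a margin of 2.1 kcal/mol. The margin is too narrow for some kinds of joining, though, whose correction is only about 15 kcal/mol. For the 41 steps counted in this class alone the correction has a median of +15.8 kcal/mol and spans +13.9 kcal/mol to +17.2 kcal/mol in four cases of five; this step's own correction lies inside that range. The class's rule gives a further step's reaction energy in free energy as its electronic reaction energy plus 15.8 kcal/mol, and its margin is 1.9 kcal/mol, which is that range's greatest distance from the median and holds at least four in five of the counted corrections; both margins are on the correction between the two kinds of energy, neither on the level's own error. The rule by the count of molecules, worked on this step, gives -32.1 kcal/mol where the calculation has -34.2 kcal/mol: 2.1 kcal/mol apart, inside that rule's margin of 2.1 kcal/mol. With the class known, -50.2 kcal/mol plus 15.8 kcal/mol comes to -34.4 kcal/mol, which leaves 0.2 kcal/mol to the computed -34.2 kcal/mol, inside the class's margin of 1.9 kcal/mol; of the two the class's rule lands nearer.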